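The question: what does the step `N#Cc1cccc([C:3]#[CH:7])c1.C[S:5][OH:2]>>C[S@:5](/[CH:7]=[CH:3]/c1cccc(C#N)c1)=[O:2]` do at its reacting atoms, and how is its barrier corrected, for this step and for a further step of its class?

C3-H2 and C7-S5 have to be made and O2-H2 has to be broken, between the alkyne `[CH:7]#[C:3]c1cccc(C#N)c1` and the sulfenic acid `C[S:5][OH:2]`. As drawn, from left to right, this step is a syn addition of a sulfenic acid to an alkyne over five centres, giving the vinyl sulfoxide. The alkyne is a benzene ring with two substituents in a meta relation, a cyano group and an ethynyl group. In the ethynyl group, C3 is the carbon bonded to the ring and C7 is the terminal carbon, which carries one hydrogen; a triple bond joins the two. In the acid, sulfur S5 carries a methyl group and O2, and O2 carries H2. In the product `C[S@@:5](=[O:2])/[CH:7]=[CH:3]/c1cccc(C#N)c1`, C3 bears the ring, C7 and the new hydrogen (the former H2), while C7 bears its own hydrogen, C3 and the new sulfur substituent. O2 has lost its hydrogen and is doubly bonded to S5. C3-C7 is a double bond in the product, with the aryl ring and the sulfur trans across it. S5 is a stereocentre as drawn.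

One level throughout, B3LYP-D3(BJ)/def2-SVP, gas phase, geometries and harmonic frequencies included; in this class two molecules meet at the saddle point; each barrier is taken from the separated molecules. At absolute zero the vibrations still hold energy, the zero-point energy; its change up to the saddle point corrects the electronic barrier. This step's barrier goes from 8.7 kcal/mol in electronic energy to 7.6 kcal/mol with zero-point energy: by -1.1 kcal/mol. 338 of this class's steps give a median correction of -1.3 kcal/mol; their middle four fifths span -1.6 kcal/mol to -0.7 kcal/mol; the step told here lies inside that range. For a further step of the class: its electronic barrier less 1.3 kcal/mol, margin 0.6 kcal/mol: enough in at least four of five counted steps. Here: 7.4 kcal/mol with the median correction, 7.6 kcal/mol by the calculation: 0.2 kcal/mol apart, inside the margin.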